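Read the drawings first. Both reactions start from the same molecule, `[CH:6]#[N+:3][S-:9]`, and differ only in the alkyne: `[CH:5]#[C:4]C` carries a methyl group on C4, `[CH:5]#[C:4]OC` a methoxy group. C5 in both carries a hydrogen. C4 is a reacting atom: C6-C4 forms at that carbon, and S9-C5 forms at its neighbour. C6-N3 and C4-C5 are triple bonds as drawn, and both end up inside the ring. The products are the five-membered rings `Cc1cnsc1` and `COc1cnsc1`. The varied group sits directly on an atom that gains a bond.

What can the structures alone say about the barrier? The forecaster reasoned that the sulfur end would be nucleophilic and that the main interaction would run from the filled orbital of that molecule into the empty orbital of the alkyne. It reasoned that methoxy would donate strongly through its oxygen lone pair and would raise that empty orbital. It expected this to weaken the main interaction. It also expected the same donation to give C5 the wrong polarity for attack by sulfur. The forecaster judged that methyl would donate weakly and would leave the alkyne closer to an unperturbed one. The forecaster concluded that the methyl member would have the lower barrier, and it guessed a size for the gap.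

Energies are given in electronic energy at ωB97M-V/def2-TZVP//B3LYP-D3(BJ)/def2-SVP in the gas phase, unless something else is named, and a barrier is counted from the separated molecules. The blind forecast that the methyl member would have the lower barrier does not hold: the barrier in electronic energy above the separated molecules at ωB97M-V/def2-TZVP//B3LYP-D3(BJ)/def2-SVP in the gas phase for the methoxy member, 10.8 kcal/mol, is lower than that for the methyl member, 12.5 kcal/mol. The size of the gap is the second question: the blind forecast of 2.5 kcal/mol for the gap by which the methyl member would lie below the other, both barriers taken in electronic energy above the separated molecules at ωB97M-V/def2-TZVP//B3LYP-D3(BJ)/def2-SVP in the gas phase, came out 4.2 kcal/mol too large. In the calculation, the barrier in electronic energy above the separated molecules at ωB97M-V/def2-TZVP//B3LYP-D3(BJ)/def2-SVP in the gas phase of the methyl member lies 1.7 kcal/mol above that of the methoxy member.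

A barrier says nothing yet about the bonds. The group stands on C4. The bond to ask about next is C6-C4, and then S9-C5 at the other alkyne carbon. Has either bond got ahead at the saddle point, in either member? The bond orders are of Wiberg's kind, in the IAO basis, at B3LYP-D3(BJ)/def2-SVP. At the transition state of the methyl member, C6-C4 and S9-C5 are about equally far along, and at the transition state of the methoxy member, C6-C4 and S9-C5 are about equally far along. How do the two members compare in progress, bond by bond? The two members are about the same in the mean share of their change in bond order that the two forming bonds have made, the share of its change in bond order that C6-C4 has made, the share of its change in bond order that S9-C5 has made and the synchronicity, all at the transition state. Where on the path do the two saddle points stand? The transition state is early in both members.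

And where does each step end? The reaction energy in electronic energy between the separate, relaxed molecules of the two sides at ωB97M-V/def2-TZVP//B3LYP-D3(BJ)/def2-SVP in the gas phase for the methyl member, -87.8 kcal/mol, is higher than that for the methoxy member, -95.9 kcal/mol.

One doubt remains: how much of the barrier gap hangs on the method? The barrier in electronic energy above the separated molecules at B3LYP-D3(BJ)/def2-SVP in the gas phase for the methoxy member, 6.5 kcal/mol, is lower than that for the methyl member, 8.3 kcal/mol.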